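I begin with what the forecaster had in front of it. It could see the structures, the bonds that change, the level, the medium and the question. It could see no number of the calculation. So I start where it started, with the reaction as drawn: `COC(=O)[C:5]#[N+:2][N-:1]C.CC(C)[C:7]#[C:4]C>>COC(=O)[c:5]1[n:2][n:1](C)[c:4](C)[c:7]1C(C)C`.

As drawn, from left to right, this step is a 1,3-dipolar cycloaddition of a nitrile imine to an alkyne.

Partner A is `C[N-:1][N+:2]#[C:5]C(=O)OC`, which bears N1, N2 and C5, and partner B is `C[C:4]#[C:7]C(C)C`, which bears C4 and C7.

I read the structures now. C5 carries the ester group and is bonded to N2. N2 is bonded to N1, and N1 carries a methyl group. C7 carries the isopropyl group, C4 carries a methyl group, and a triple bond joins them. Two bonds form: C5-C7 and N1-C4. They close a ring of five atoms: C5, N2, N1, C4 and C7. That much is plain from the drawing.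

Next comes the forecaster's reasoning. The forecaster thought partner A reactive and expected the ester group to help. The forecaster judged partner B a modest partner, and it expected little polarization across the triple bond. The forecaster reasoned that these effects would pull against each other in the barrier above the complex. The forecaster expected a strongly exothermic step, since two pi bonds would be traded for two sigma bonds. The transition state should therefore come early. Both forming bonds should still be long relative to their final values. The forecaster reasoned that the ester group would make C5 the more electrophilic end of partner A. It thought N1 would be the less reactive end. It expected C5-C7 to be the shorter of the two forming bonds.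

Now I turn to the calculation. I start at the saddle point, with the lengths of the new bonds. The optimised structure has C5-C7 at 2.33 Å at the transition state. The forecast of 2.25 Å for C5-C7 proved 0.08 Å too short, which counts as a hit. The second new bond is next, and the structure has N1-C4 at 2.49 Å. The forecast of 2.45 Å for N1-C4 proved 0.04 Å too short, which counts as a hit. For scale, I set beside these C5-C7 at 1.43 Å at the product end of the path and N1-C4 at 1.37 Å.

What moves at the saddle point? The structure has a single imaginary frequency of 310i cm-1. C5-C7 makes up 67% of the stretching of the two forming bonds in the imaginary mode, and N1-C4 makes up 33% of the stretching of the two forming bonds in the imaginary mode.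

Lengths are one measure. Bond orders are another. By bond order is meant the Wiberg bond order in the IAO basis, by charge the IAO charge, at B3LYP-D3(BJ)/def2-SVP. The new bonds stand with C5-C7 with a bond order of 0.22 at the transition state and N1-C4 with a bond order of 0.16. The bonds of the old framework stand with N2-N1 with a bond order of 1.53, C5-N2 with a bond order of 1.98 and C7-C4 with a bond order of 2.57. How far have the new bonds come? C5-C7 has made 17% of its change in bond order, and N1-C4 has made 13% of its change in bond order. On average the two forming bonds stand at 15% of their change in bond order. The blind forecast that the transition state would be early holds: the transition state is early. Along the path the bonds change in one stage.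

Has charge passed between the partners? The saddle point carries a net charge of -0.02 e on partner A at the transition state and a net charge of 0.02 e on partner B at the transition state.

Which orbital pair lies closer? The gap from the HOMO of partner A to the LUMO of partner B at B3LYP-D3(BJ)/def2-SVP, 7.8 eV, is larger than the gap from the HOMO of partner B to the LUMO of partner A at B3LYP-D3(BJ)/def2-SVP, 5.5 eV.

Energies come last. Unless something else is named, barriers are counted from the complex of the two partners and given in electronic energy, in the gas phase, at M06-2X/def2-TZVP//B3LYP-D3(BJ)/def2-SVP. I take the price of distortion now. The electronic distortion energy of partner B at B3LYP-D3(BJ)/def2-SVP in the gas phase, 7.2 kcal/mol, is smaller than that of partner A, 12.0 kcal/mol. Against it stands an electronic interaction energy of -14.0 kcal/mol between the two distorted partners at the transition state at B3LYP-D3(BJ)/def2-SVP in the gas phase. The 12.0 kcal/mol of electronic energy to distort partner A, the 7.2 kcal/mol of electronic energy to distort partner B and the electronic interaction energy of -14.0 kcal/mol between them add up to the barrier of 5.2 kcal/mol in electronic energy above the separated molecules at B3LYP-D3(BJ)/def2-SVP in the gas phase.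

Across the whole step, I note a reaction energy of -104.6 kcal/mol between the minima at the two ends of the path, in electronic energy at M06-2X/def2-TZVP//B3LYP-D3(BJ)/def2-SVP in the gas phase.

One question remains: how high is the climb from the complex? The calculation gives a 15.0 kcal/mol barrier above the complex of the two partners, in electronic energy at M06-2X/def2-TZVP//B3LYP-D3(BJ)/def2-SVP in the gas phase. The blind forecast of 15.0 kcal/mol for the barrier in electronic energy above the complex of the two partners at M06-2X/def2-TZVP//B3LYP-D3(BJ)/def2-SVP in the gas phase proved exactly right, which counts as a hit.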